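`CC(=O)[C:2]#[N+:7][S-:8].CC[C:6]#[C:4]C(=O)OC`

C2-C6 forms between two carbon atoms, S8-C4 forms between a sulfur and a carbon atom, and no bond breaks, in `CC(=O)[C:2]#[N+:7][S-:8].CC[C:6]#[C:4]C(=O)OC>>CC[c:6]1[c:2](C(C)=O)[n:7][s:8][c:4]1C(=O)OC`. C2-N7 and C6-C4, each drawn as a triple bond in its reactant, stay in place as ring bonds of the product.

One reactant is `CC(=O)C#[N+][S-]`, labelled `CC(=O)[C:2]#[N+:7][S-:8]`. Its reacting atoms make up a chain that runs from C2 through N7 to S8. C2 is triple-bonded to N7, and N7, which carries a formal positive charge, is singly bonded to S8, which carries a formal negative charge and stands at the end of the chain. The one group on this chain is an acetyl group, joined to C2 through its carbonyl carbon.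

The other reactant, `CCC#CC(=O)OC`, labelled `CC[C:6]#[C:4]C(=O)OC`, is the methyl ester of a pentynoic acid. Its triple bond joins C6 to C4, and neither of these atoms bears a hydrogen. C6 carries an ethyl group, and C4 carries the methyl ester group through that group's carbonyl carbon.

The pairing as drawn brings the acetyl-bearing C2 to the ethyl-bearing C6, and the terminal S8 to the ester-bearing C4.

The product, `CCc1c(C(C)=O)nsc1C(=O)OC`, is an isothiazole: a five-membered ring of three carbon atoms, one nitrogen and one sulfur, with the nitrogen and the sulfur adjacent and no formal charges drawn. Labelled, it is `CC[c:6]1[c:2](C(C)=O)[n:7][s:8][c:4]1C(=O)OC`, and the ring runs C6, C2, N7, S8, C4 and back to C6. N7 and S8 stay bonded to each other. All three groups stay on their original carbon atoms: the acetyl group on C2, next to N7; the ethyl group on C6, between the two substituted carbons C2 and C4; and the methyl ester group on C4, next to S8.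

39 reactions that we have computed ourselves make up a card of this reaction's class: each, as drawn, a 1,3-dipolar cycloaddition of a nitrile sulfide to an alkyne, each with a path that joins its two ends; all of them pair a nitrile sulfide with an internal alkyne, and vary in the group on the nitrile sulfide's carbon and in the group on the beta carbon of the alkynoate. The level is ωB97M-V/def2-TZVP//B3LYP-D3(BJ)/def2-SVP in the gas phase, the energies are electronic, and a barrier counts from the separated molecules. Eight of ten barriers of the card lie between 2.6 kcal/mol and 9.3 kcal/mol; the median is 5.6 kcal/mol. How far such an estimate carries, the members show: left out in turn and given the median of the others, they are missed by 2.5 kcal/mol on the mean; for 44% of them the estimate lies within two kcal/mol. The card's estimate for this reaction, made without it, comes to 5.5 kcal/mol. Computed for this reaction itself, the barrier is 8.6 kcal/mol. Against the card's middle eight tenths this barrier lies inside the span. The estimate missed by 3.1 kcal/mol, too low; that is larger than the card's mean error of 2.5 kcal/mol. At the saddle point, C2-C6 measures 2.30 Å to 2.51 Å in eight of ten of the card's reactions, 2.41 Å by the card's estimate and 2.50 Å in the calculation; S8-C4 measures 2.61 Å to 2.88 Å in eight of ten of the card's reactions, 2.71 Å by the card's estimate and 2.67 Å in the calculation. Judged by how far the bond changes have come, the transition state is early.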